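Look first at what sits on the reacting atoms in `C[CH:1]=[N+:8]=[N-:2].CS[C:9](C)=[CH2:4]>>CS[C@:9]1(C)[N:2]=[N:8][C@H:1](C)[CH2:4]1`. C1 carries a methyl group and one hydrogen, and it is joined to N8 and through it to the terminal N2. In the other partner, C9 carries a methyl group and a methylthio group, while C4 is a methylene end.

As drawn, from left to right, this step is a 1,3-dipolar cycloaddition of a diazo compound to an alkene.

What changes? C1-C4 forms, N2-C9 forms, and the ring that closes has five atoms: C1, N8, N2, C9 and C4.

What would you expect before any calculation? The forecaster reasoned that the methylthio group would raise the frontier orbitals of the alkene. It reasoned that this pairing should be less favourable, because a diazo compound should react best with electron-poor partners. The forecaster thought that the methyl group on C1 and the two groups on C9 would weigh on both forming bonds. The forecaster concluded that the barrier would sit above that of the parent case.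

And the far end of the path? The forecaster expected a downhill step, with a pi bond and the diazo linkage turned into two sigma bonds. It thought that the lost sulfur conjugation and the new quaternary centre at C9 would trim that gain.

How high is the climb in the calculation? First the convention: the level is ωB97M-V/def2-TZVP//B3LYP-D3(BJ)/def2-SVP in the gas phase, the energies are given in electronic energy and a barrier is counted from the separated molecules, unless something else is named. The calculation gives a 13.7 kcal/mol barrier at ωB97M-V/def2-TZVP//B3LYP-D3(BJ)/def2-SVP in the gas phase, in electronic energy, above the separated molecules. The blind forecast of 20.0 kcal/mol for the barrier in electronic energy above the separated molecules at ωB97M-V/def2-TZVP//B3LYP-D3(BJ)/def2-SVP in the gas phase proved 6.3 kcal/mol too high.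

Does that figure depend on where you start counting? Yes. Change the zero and you read an 18.3 kcal/mol barrier at ωB97M-V/def2-TZVP//B3LYP-D3(BJ)/def2-SVP in the gas phase, in electronic energy, above the complex of the two partners. Counted from the complex of the two partners the barrier in electronic energy at B3LYP-D3(BJ)/def2-SVP in the gas phase is 7.2 kcal/mol higher than counted from the separated molecules. One caution: in a basis of this size each partner borrows the other's basis functions once the two are close, which lowers the complex and the transition state by a few kcal/mol against the separated molecules (basis-set superposition).

Now hold the structures fixed and change the method. What do you get? With the saddle point and the minima on both sides kept as optimised at B3LYP-D3(BJ)/def2-SVP, the barrier in electronic energy above the separated molecules in the gas phase comes to 9.6 kcal/mol at B3LYP-D3(BJ)/def2-SVP, 9.1 kcal/mol at PBE0-D3(BJ)/def2-SVP, 13.6 kcal/mol at ωB97X-D/6-311+G(d,p) and 13.7 kcal/mol at ωB97M-V/def2-TZVP. Take the shifts one at a time. Set against B3LYP-D3(BJ)/def2-SVP, PBE0-D3(BJ)/def2-SVP//B3LYP-D3(BJ)/def2-SVP moves the barrier, counted from the separated molecules, by 0.5 kcal/mol: the two values count as about the same; both barriers are in electronic energy in the gas phase. Set against B3LYP-D3(BJ)/def2-SVP, ωB97X-D/6-311+G(d,p)//B3LYP-D3(BJ)/def2-SVP raises the barrier, counted from the separated molecules, by 4.0 kcal/mol; both barriers are in electronic energy in the gas phase.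

Where does the step lead? The step has a reaction energy of -37.8 kcal/mol at ωB97M-V/def2-TZVP//B3LYP-D3(BJ)/def2-SVP in the gas phase, in electronic energy, between the minima at the two ends of the path. You also find a reaction energy of -29.9 kcal/mol at B3LYP-D3(BJ)/def2-SVP in the gas phase, in electronic energy, between the minima at the two ends of the path. The step also shows a reaction energy of -42.3 kcal/mol at ωB97M-V/def2-TZVP//B3LYP-D3(BJ)/def2-SVP in the gas phase, in electronic energy, between the separate, relaxed molecules of the two sides. The blind forecast of -36.0 kcal/mol for the reaction energy in electronic energy between the separate, relaxed molecules of the two sides at ωB97M-V/def2-TZVP//B3LYP-D3(BJ)/def2-SVP in the gas phase proved 6.3 kcal/mol too high.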